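Question: for the boat-shaped rearrangement of `C1CC1/[CH:7]=[CH:5]/[CH2:6][O:8][CH:9]=[CH2:3]` to `C1CC1[C@@H:7]([CH2:3][CH:9]=[O:8])[CH:5]=[CH2:6]`, what would somebody forecast from the structures alone, and what does the calculation give, item by item?

The forecaster could see the two drawn structures, the list of bonds that change, the shape asked about and the method to be used. It could see no energy, no length and no bond order. The drawing itself says this: C3-C7 forms and O8-C6 breaks. C9-O8 rises to a double bond, and so does C6-C5. C3-C9 drops to a single bond, and so does C5-C7. The reacting atoms C3, C9, O8, C6, C5 and C7 make up a ring of six atoms at the transition state, in the boat shape. A cyclopropyl group sits on C7, the carbon that receives the new bond.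

On the barrier, the forecaster reasoned that the boat puts the two fragments in an eclipsed arrangement. It expected this to cost extra energy compared with the chair and with the unsubstituted parent. The forecaster thought that the cyclopropyl group could help C7 a little electronically and, mistakenly, that it could get in the way near the oxygen (which in fact lies across the reacting ring from C7), so that the two effects should roughly cancel. The barrier was therefore expected to be set mainly by the penalty of the boat.

On the geometry, the forecaster pictured a carbon-oxygen bond already stretched while the new carbon-carbon bond would still be long. It expected the boat, and the substituent on C7, to lengthen the new bond somewhat further. The forecaster assumed that the bond orders would be roughly balanced, so that the transition state should be central between the two sides.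

Now the calculation, beginning with the geometry. The optimised saddle point has a single imaginary frequency of 381i cm-1. In it the new bond appears as C3-C7 measuring 2.46 Å at the transition state, against C3-C7 measuring 1.56 Å at the product end of the path. The blind forecast of 2.30 Å for C3-C7 at the transition state came out 0.16 Å too short. The bond to oxygen is found as O8-C6 measuring 2.05 Å, against O8-C6 measuring 1.42 Å at the reactant end of the path. On this second distance, the blind forecast of 2.05 Å for O8-C6 at the transition state came out exactly right, which counts as a hit.

How far have the two bonds come? A word on definitions: the bond orders are of Wiberg's kind, in the IAO basis and the charges are IAO charges, at B3LYP-D3(BJ)/def2-SVP. By that count, C3-C7 has covered 29% of the way to its product bond order at the transition state, and O8-C6 has covered 64% of the way to its product bond order. The two forming and breaking bonds have made 47% of their change in bond order on average. As for the place of the saddle point between the two sides, the blind forecast that the transition state would be central holds: the transition state is central.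

What remains is the energy. The convention: what follows is electronic energy at ωB97M-V/def2-TZVP on geometries from B3LYP-D3(BJ)/def2-SVP in the gas phase wherever nothing else is named, with each barrier counted from the reactant at its lowest located minimum. The rearrangement comes with a reaction energy of -14.6 kcal/mol in electronic energy between the separate, relaxed molecules of the two sides at ωB97M-V/def2-TZVP//B3LYP-D3(BJ)/def2-SVP in the gas phase. The climb to the boat saddle point comes out as a barrier of 37.5 kcal/mol in electronic energy above the reactant at its lowest located minimum at ωB97M-V/def2-TZVP//B3LYP-D3(BJ)/def2-SVP in the gas phase. The blind forecast of 31.0 kcal/mol for the barrier in electronic energy above the reactant at its lowest located minimum at ωB97M-V/def2-TZVP//B3LYP-D3(BJ)/def2-SVP in the gas phase came out 6.5 kcal/mol too low.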